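Which bonds have to be made and broken in `[CH3:6][OH:5].N#Cc1ccc(C[CH:3]=[O:4])cc1>>[CH2:6]=[O:5].N#Cc1ccc(C[CH2:3][OH:4])cc1`, and how high is the barrier of this step?

As drawn, from left to right, this step is an uncatalysed transfer of two hydrogens from an alcohol to a carbonyl group.

Two bonds have to be made, H6-C3 and H5-O4, and two have to be broken, H6-C6 and O5-H5. In the same step C6-O5 rises to a double bond and C3-O4 drops to a single bond.

Take the alcohol, methanol, `[CH3:6][OH:5]`. Its carbon, C6, bears O5 and three hydrogens. H6 is one of those three, and the other two have no bond that changes. Its oxygen, O5, bears C6 and H5 and nothing else.

The carbonyl compound is the aldehyde `N#Cc1ccc(C[CH:3]=[O:4])cc1`. Its carbonyl carbon, C3, bears one hydrogen, a double bond to O4, and a methylene group. That methylene group joins C3 to a benzene ring of six carbons, and the ring carries a cyano group para to the methylene group. O4 is bonded to C3 alone. Neither the ring nor the cyano group has a bond that changes in this step, and no bond between two carbons forms or breaks.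

The two atoms that give up hydrogen, C6 and O5, are bonded to each other. The two atoms that take up hydrogen, C3 and O4, are bonded to each other as well, and neither pair comes apart.

The products are formaldehyde, `[CH2:6]=[O:5]`, in which C6 bears two hydrogens and a double bond to O5, and the primary alcohol `N#Cc1ccc(C[CH2:3][OH:4])cc1`, in which C3 has become a methylene carbon bearing the former H6 and O4 bears the former H5. One alcohol and one carbonyl compound stand on each side of the arrow.

In this class two molecules meet at the saddle point; level, geometries and harmonic frequencies: B3LYP-D3(BJ)/def2-SVP; ideal gases, 298.15 K, 1 atm each; barriers count from the separated molecules. Added here are the changes in zero-point energy and thermal enthalpy and the entropy term, which is minus the temperature times the change in entropy. This reaction's barrier: 19.7 kcal/mol in electronic energy, 30.0 kcal/mol in free energy; the correction is +10.3 kcal/mol. The entropy term alone comes to +13.5 kcal/mol: at the saddle point two molecules move as one unit, and free motion has turned into vibration. In the 91 reactions counted for this class the median correction is +9.7 kcal/mol, four in five from +8.9 kcal/mol to +10.4 kcal/mol; here it lies inside that range. Adding 9.7 kcal/mol to the electronic barrier of each of these reactions gave the one in free energy to within 0.8 kcal/mol in at least four cases in five: the margin to keep. Here: 19.7 kcal/mol plus 9.7 kcal/mol makes 29.4 kcal/mol, against 30.0 kcal/mol computed: 0.6 kcal/mol apart, inside the margin. This step's electronic barrier is better taken from ωB97M-V/def2-TZVP, which on the same geometries gives 29.3 kcal/mol.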